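The drawn reaction, for later me: `C([CH:9]=[CH2:7])N(C(=O)Nc1c(c(ccc1)Cl)Cl)c1[c:1]c(C(C)(C)C)sc1-c1ccccc1>>c1cc(ccc1)-c1sc(C(C)(C)C)[c:1]2[C@H:9](CN(c21)C(Nc1cccc(Cl)c1Cl)=O)[CH2:7]`. C1 is the radical carbon of the thiophene ring. One ring neighbour carries the tert-butyl group. The other carries the nitrogen, and the ring carbon beyond that one carries the phenyl group, with sulfur closing the ring. The nitrogen bears two arms: the urea carbonyl with its dichlorophenyl group, and the allyl group, whose internal alkene carbon is C9 and whose terminal methylene is C7. This is a five-membered ring closure by an aryl radical onto an allyl group.

Bond bookkeeping: C9-C1 forms. C7-C9 drops to a single bond. The new ring runs through C1, the nitrogen-bearing ring carbon, the nitrogen, the nitrogen-bound carbon of the allyl group, and C9. In the product the radical carbon is C7, a methylene attached to C9.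

Open questions. How far apart are C1 and C9 at the saddle? How much has the alkene bond stretched there? How high is the climb, and where does the step finish?

For the ring closure, the calculation finds C9-C1 of length 2.25 Å at the saddle and C9-C1 at 1.53 Å at the product end. Side by side, the three pictures of the alkene bond show C7-C9 at 1.32 Å at the start of the path, C7-C9 at 1.35 Å in the transition structure and C7-C9 at 1.48 Å at the path's end.

Now the energies: the zero is the minimum on the reactant side, with gas-phase free energy (298 K, 1 atm, Grimme's treatment of low modes). The energies and coordinates were produced by OrbMol v2, a neural network potential. The step comes out with a barrier of 4.6 kcal/mol. Next comes a reaction energy of -28.1 kcal/mol between the path's two minima. One starting conformer stands behind the barrier. The potential aims to copy ωB97M-V/def2-TZVPD.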